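Bonds to make and break, by atom label, for this step: `COC(=O)[C:5](=[CH2:2])/[CH:4]=[CH:1]/COC/[CH:6]=[CH:9]/C>>COC(=O)[C:5]1=[CH:4][C@@H:1]2COC[C@H:6]2[C@H:9](C)[CH2:2]1`.

The step drawn here, read from left to right, is an intramolecular Diels-Alder reaction.

C2-C9 and C1-C6 are the two new bonds. No pair of bonded atoms comes apart here. The changes among the existing bonds are all in their order: C2-C5, C4-C1 and C9-C6 each drop to a single bond, and C5-C4 rises to a double bond.

The reactant is one open-chain molecule with no ring. Its diene is the four-carbon run C2, C5, C4, C1, and its second reacting unit is the double bond C9-C6. A tether of methylene, ether oxygen and methylene links C1 to C6, which places both reacting units in the same molecule. C2 is a bare methylene end, and C5 carries the methyl ester group. C9 carries a methyl group, and C1 and C6 each carry the tether and one hydrogen. The double bonds C4-C1 and C9-C6 are each drawn with their chain parts on opposite sides.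

The product is also a single molecule, now bicyclic: a six-membered carbon ring fused to a five-membered ring that holds the oxygen. The two rings share C1-C6. C1, C6 and C9 are stereocentres in the product, each drawn with a defined configuration.

In this class one molecule becomes another; the geometries, the harmonic frequencies and the energies all come from one level, B3LYP-D3(BJ)/def2-SVP in the gas phase; the two reaction energies told here are taken between the reactant and the product, each at its lowest located minimum, as the product side's energy less the reactant side's; each species counts as an ideal gas at 1 atm, 298.15 K. The electronic reaction energy of this step, -35.1 kcal/mol, becomes -27.1 kcal/mol in free energy: the correction amounts to +8.0 kcal/mol. Of this correction +2.4 kcal/mol is zero-point energy and thermal enthalpy and +5.6 kcal/mol the entropy term. Class aside, over 14,077 computed steps in which one molecule becomes another, none larger than 26 non-hydrogen atoms, the corrections have their median at 0.0 kcal/mol; -1.7 kcal/mol to +2.8 kcal/mol holds four in five; for any such step of a class not counted here the electronic reaction energy stands as the estimate; margin 2.8 kcal/mol. Counting this class alone, 360 steps give a median correction of +7.5 kcal/mol, four in five between +6.3 kcal/mol and +9.1 kcal/mol; the step told here stands inside that range. Knowing the class sharpens the estimate: add 7.5 kcal/mol to the electronic reaction energy of a further step to reach the one in free energy, margin 1.6 kcal/mol, that range's farthest reach from its median; a margin here is on the correction alone, not on the reaction energy's own accuracy. Here the rule by the count of molecules leaves -35.1 kcal/mol as it stands, and the calculation gives -27.1 kcal/mol: a gap of 8.0 kcal/mol, outside that rule's margin of 2.8 kcal/mol. The class's rule yields -35.1 kcal/mol plus 7.5 kcal/mol, that is -27.6 kcal/mol, and leaves 0.5 kcal/mol to the computed -27.1 kcal/mol: inside the class's margin of 1.6 kcal/mol; here the class's rule comes nearer.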